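Start with the groups at the reacting atoms, as you see them in `CC[C:3]#[N+:9][CH2-:5].COC[CH:2]=[CH2:6]>>CC[C:3]1=[N:9][CH2:5][C@@H:2](COC)[CH2:6]1`: an ethyl group sits on C3, and a methoxymethyl group sits on C2. The step drawn here, read from left to right, is a 1,3-dipolar cycloaddition of a nitrile ylide to an alkene. What is the molecule on the left? It is `[CH2-:5][N+:9]#[C:3]CC`, a chain in which C3 is triply bonded to N9, N9 bears a formal plus charge, and N9 carries C5, a methylene end with a formal minus charge. And its partner? That is `[CH2:6]=[CH:2]COC`, with a double bond between C2 and the terminal methylene carbon C6. What stands on the right? One molecule, `CC[C:3]1=[N:9][CH2:5][C@@H:2](COC)[CH2:6]1`, a five-membered ring of C3, N9, C5, C2 and C6, and it has no formal charges. Which bonds are new? C3-C6 forms, and C5-C2 forms. Which are gone? C6-C2 drops to a single bond, and the triple bond at C3 is now a double bond, with N9 at its other end. What about C2? In the product it is a stereocentre, drawn with one definite configuration. A reaction energy is the difference between the separate, relaxed molecules of the two sides; electronic energies in the gas phase are used throughout; the two levels differ in how the energy is computed, not in the structures: the geometries are those of B3LYP-D3(BJ)/def2-SVP. The reaction energy of this step is -73.4 kcal/mol at B3LYP-D3(BJ)/def2-SVP, -79.4 kcal/mol at ωB97M-V/def2-TZVP; that is a shift of -6.0 kcal/mol. Within the class, over 262 counted steps, the shift has a median of -6.6 kcal/mol, eight of ten from -7.9 kcal/mol to -5.8 kcal/mol; among those counted, this step lies inside that span. On a further step of the class, the estimate of the reaction energy at ωB97M-V/def2-TZVP is the value at B3LYP-D3(BJ)/def2-SVP less 6.6 kcal/mol, allowing 1.3 kcal/mol, that span's farthest reach from its median; that margin is on the change of level alone. For this step the rule yields -73.4 kcal/mol less 6.6 kcal/mol, that is -80.0 kcal/mol; at ωB97M-V/def2-TZVP the calculation gives -79.4 kcal/mol; the two values lie 0.6 kcal/mol apart, inside the margin.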